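`C[C@@H:5]1[CH2:4][C:1](c2c(F)c(F)c(F)c(F)c2F)=[N:2]1`

What happens to the opening of this four-membered ring when the pentafluorophenyl group on C1 is replaced by a nitro group?

Let us begin with what the drawings show. The pentafluorophenyl member is `C[C@@H:5]1[CH2:4][C:1](c2c(F)c(F)c(F)c(F)c2F)=[N:2]1`, and the nitro member is `C[C@@H:5]1[CH2:4][C:1]([N+](=O)[O-])=[N:2]1`. Each is a four-membered ring holding one carbon-nitrogen double bond. C5 carries a methyl group, C4 is a methylene, and C1 carries the group that varies. In both, C4-C5 breaks, C1-N2 drops to a single bond, and C4-C1 and N2-C5 each rise to a double bond. C1 keeps its three neighbours, and one of them is C4, an end of the bond that breaks.

The forecaster reasoned, mistakenly, that the lone pair on N2 would come into conjugation through C1 with the group there as the ring opened; in fact N2 and that group sit on the same carbon of the new C4-C1 double bond, so they are at most cross-conjugated. The forecaster thought the nitro group a powerful, compact acceptor that, on this mistaken premise, would set up a push-pull arrangement. It expected that stabilization to grow along the opening and to count for more at the transition state than in the reactant. The forecaster judged the pentafluorophenyl ring a weaker acceptor, and it expected the ortho fluorines and the neighbouring methylene to push that ring out of plane. The forecaster concluded that the nitro member would have the lower barrier, and it guessed a definite size for the gap.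

What follows is electronic energy at ωB97M-V/def2-TZVP on geometries from B3LYP-D3(BJ)/def2-SVP in the gas phase wherever nothing else is named, with each barrier counted from the reactant at its lowest located minimum. The blind forecast that the nitro member would have the lower barrier holds: the barrier in electronic energy above the reactant at its lowest located minimum at ωB97M-V/def2-TZVP//B3LYP-D3(BJ)/def2-SVP in the gas phase for the pentafluorophenyl member, 35.0 kcal/mol, is higher than that for the nitro member, 33.4 kcal/mol. On the size of the gap, the blind forecast of 3.0 kcal/mol for the gap by which the nitro member would lie below the other, both barriers taken in electronic energy above the reactant at its lowest located minimum at ωB97M-V/def2-TZVP//B3LYP-D3(BJ)/def2-SVP in the gas phase, came out 1.4 kcal/mol too large, which counts as a hit. With the group on C1 exchanged, the barrier in electronic energy above the reactant at its lowest located minimum at ωB97M-V/def2-TZVP//B3LYP-D3(BJ)/def2-SVP in the gas phase of the nitro member lies 1.6 kcal/mol below that of the pentafluorophenyl member.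

Now we can look inside the two transition states, reading each bond's progress from its order: the bond orders are of Wiberg's kind, in the IAO basis, at B3LYP-D3(BJ)/def2-SVP. The bond to ask about is the one that breaks. The share of its change in bond order that C4-C5 has made at the transition state of the pentafluorophenyl member, 45%, and that at the transition state of the nitro member, 45%, are about the same. As for the place of the saddle point along the path, the transition state is central in both members.

Next, consider where the step ends: the reaction energy in electronic energy between the separate, relaxed molecules of the two sides at ωB97M-V/def2-TZVP//B3LYP-D3(BJ)/def2-SVP in the gas phase for the pentafluorophenyl member, -2.2 kcal/mol, is higher than that for the nitro member, -4.6 kcal/mol. For a second reading of the two barriers, the barrier in electronic energy above the reactant at its lowest located minimum at B3LYP-D3(BJ)/def2-SVP in the gas phase for the pentafluorophenyl member, 32.6 kcal/mol, is higher than that for the nitro member, 30.4 kcal/mol.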